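`C/[C:5]([CH3:9])=[C:7](\C)[C:8](c1ccccc1)=[O:1]`

A: Look at the groups. C8 carries a phenyl ring and the carbonyl oxygen O1. Its neighbour C7 bears a methyl group and is double-bonded to C5, and C5 bears two methyl groups, one of which is C9 with its hydrogen H9.

B: Write the step out.

A: Here it is: `C/[C:5]([CH3:9])=[C:7](\C)[C:8](c1ccccc1)=[O:1]>>C[C:5](=[CH2:9])/[C:7](C)=[C:8](/c1ccccc1)[OH:1]`.

A: The step drawn here, read from left to right, is a [1,5] sigmatropic shift of hydrogen from a methyl group, cis to the carbonyl group, to the oxygen of an enone or enal, giving a dienol.

B: Which bonds change?

A: H9-O1 forms and H9-C9 breaks. C9-C5 rises to a double bond and C7-C8 rises to a double bond. C5-C7 drops to a single bond and C8-O1 drops to a single bond.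

B: What did the blind forecast make of the climb, from the structures alone?

A: The forecaster reasoned that the shift would be expensive because the hydrogen had to sit midway between carbon and oxygen. It thought the hydrocarbon part would also have to twist to bring H9 near O1. The forecaster judged that the methyl groups on C5 and C7 would give only mild help. It reasoned that the phenyl group on C8 would slightly raise the cost of giving up the carbonyl.

B: And the far end of the path?

A: The forecaster expected the dienol to lie uphill of the ketone. It reasoned that a strong carbon-oxygen double bond was being traded for a weaker carbon-carbon double bond and an oxygen-hydrogen bond. It thought conjugation in the dienol would recover part of that loss.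

B: Now the calculation. How high is the climb?

A: Unless something else is named, an energy here is an electronic energy at ωB97M-V/def2-TZVP on geometries from B3LYP-D3(BJ)/def2-SVP in the gas phase and a barrier is counted from the reactant at its lowest located minimum. The calculation gives a barrier of 32.2 kcal/mol at ωB97M-V/def2-TZVP//B3LYP-D3(BJ)/def2-SVP in the gas phase, in electronic energy, above the reactant at its lowest located minimum. The blind forecast of 33.0 kcal/mol for the barrier in electronic energy above the reactant at its lowest located minimum at ωB97M-V/def2-TZVP//B3LYP-D3(BJ)/def2-SVP in the gas phase came out 0.8 kcal/mol too high, which counts as a hit.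

B: Does that number stay put from one level to another?

A: Level after level on the same structures (the saddle point and the minima on both sides, from B3LYP-D3(BJ)/def2-SVP), the barrier in electronic energy above the reactant at its lowest located minimum in the gas phase reads 28.2 kcal/mol at B3LYP-D3(BJ)/def2-SVP, 29.9 kcal/mol at B3LYP-D3(BJ)/def2-TZVP, 34.2 kcal/mol at M06-2X/6-31G(d), 27.6 kcal/mol at PBE0-D3(BJ)/def2-TZVP and 32.2 kcal/mol at ωB97M-V/def2-TZVP.

B: Take the geometry's own level as the reference. What happens with the same functional on the other basis set?

A: In electronic energy in the gas phase, the change from B3LYP-D3(BJ)/def2-SVP to B3LYP-D3(BJ)/def2-TZVP//B3LYP-D3(BJ)/def2-SVP raises the barrier, counted from the reactant at its lowest located minimum, by 1.7 kcal/mol.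

B: And the other two levels?

A: In electronic energy in the gas phase, the change from B3LYP-D3(BJ)/def2-SVP to M06-2X/6-31G(d)//B3LYP-D3(BJ)/def2-SVP raises the barrier, counted from the reactant at its lowest located minimum, by 6.0 kcal/mol. Then there is the last one: in electronic energy in the gas phase, the change from B3LYP-D3(BJ)/def2-SVP to PBE0-D3(BJ)/def2-TZVP//B3LYP-D3(BJ)/def2-SVP moves the barrier, counted from the reactant at its lowest located minimum, by 0.6 kcal/mol: the two values count as about the same.

B: Where does the step leave us?

A: The path ends at the dienol. The geometry's own level gives an 11.3 kcal/mol reaction energy at B3LYP-D3(BJ)/def2-SVP in the gas phase, in electronic energy, between the minima at the two ends of the path. The calculation then has a 10.9 kcal/mol reaction energy at ωB97M-V/def2-TZVP//B3LYP-D3(BJ)/def2-SVP in the gas phase, in electronic energy, between the minima at the two ends of the path. Next comes a 10.8 kcal/mol reaction energy at ωB97M-V/def2-TZVP//B3LYP-D3(BJ)/def2-SVP in the gas phase, in electronic energy, between the reactant and the product, each at its lowest located minimum. The blind forecast of 10.0 kcal/mol for the reaction energy in electronic energy between the reactant and the product, each at its lowest located minimum at ωB97M-V/def2-TZVP//B3LYP-D3(BJ)/def2-SVP in the gas phase came out 0.8 kcal/mol too low, which counts as a hit.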